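I begin with the groups on the atoms that will react. One partner never changes: `C[C:1]#[C:6]CC`. Its triple bond joins C1 and C6. C1 carries a methyl group and C6 carries an ethyl group. I fix that and move on.

The other partner is a diazo compound, and it comes in four versions: `CC(=O)[CH:9]=[N+:2]=[N-:8]` is the acetyl member, `CC[CH:9]=[N+:2]=[N-:8]` the ethyl member, `C[CH:9]=[N+:2]=[N-:8]` the methyl member and `COC(=O)[CH:9]=[N+:2]=[N-:8]` the methoxycarbonyl member. Each has a chain of three atoms: C9, N2, N8. N2 carries the formal plus charge and N8 the formal minus charge. C9 carries one hydrogen and the group that varies.

Now the reaction itself, drawn for the acetyl member: `CC(=O)[CH:9]=[N+:2]=[N-:8].CC[C:6]#[C:1]C>>CC[C:6]1=[C:1](C)[C@H:9](C(C)=O)[N:2]=[N:8]1`. I read two new bonds from it. C9-C1 forms. N8-C6 forms. The five atoms C9, N2, N8, C6 and C1 close into a ring. C9-N2 drops to a single bond. C1-C6 goes from triple to double as drawn. C9 keeps its hydrogen and its group and ends up with four single bonds. The other three members do the same thing, with the same two bonds. At the transition state the reacting atoms form a ring of five atoms in all four.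

Where does the variation sit? Directly on C9, which is a reacting atom. It sits at one end of the three-atom chain, and N8-C6 forms at the other end. That is the one place to watch.

I sort the members by what is attached to C9. In the ethyl and methyl members, the atom bonded to C9 is a saturated carbon. The ethyl group has one carbon beyond it, and the methyl group has none. In the acetyl and methoxycarbonyl members, the atom bonded to C9 is a carbonyl carbon. The acetyl group puts a methyl group on that carbon, and the methoxycarbonyl group puts a methoxy oxygen there. That gives me two pairs: an alkyl pair and a carbonyl pair.

Before any number, I take the forecast made from the structures alone. The forecaster reasoned that the diazo partner would react best with a high occupied orbital and an easy bend at N2. An alkyl group on C9 was expected to raise that orbital and to cost little in bending. The forecaster expected that methyl and ethyl would give the lowest barriers. It thought that ethyl would add some donation and would also press a little on the methyl group at C1. The forecaster expected that methyl would come slightly below ethyl. A carbonyl group on C9 should pull electron density away and lower that orbital. It should also stiffen the chain against bending. Both carbonyl members should therefore sit well above the alkyl pair. The forecaster argued that the methoxy oxygen would temper the ester carbonyl. It judged that the acetyl group would be the stronger acceptor and would give the highest barrier.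

Now I need energies. The level is ωB97M-V/def2-TZVP//B3LYP-D3(BJ)/def2-SVP in the gas phase, the energies are given in electronic energy and a barrier is counted from the separated molecules, unless something else is named. The blind forecast that the barriers would rise in the order the methyl member, the ethyl member, the methoxycarbonyl member and the acetyl member does not hold: in rising order of the barrier in electronic energy above the separated molecules at ωB97M-V/def2-TZVP//B3LYP-D3(BJ)/def2-SVP in the gas phase: the ethyl member, 17.3 kcal/mol, and the methyl member, 17.5 kcal/mol, about the same; the acetyl member, 20.2 kcal/mol; the methoxycarbonyl member, 21.4 kcal/mol. The calculation gives the series a range of 4.1 kcal/mol between the lowest and the highest value of the barrier in electronic energy above the separated molecules at ωB97M-V/def2-TZVP//B3LYP-D3(BJ)/def2-SVP in the gas phase in the series.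

I take one other quantity at a time. The reaction energy is the obvious place to start: two molecules go in and one ring comes out. In the calculation, in rising order of the reaction energy in electronic energy between the separate, relaxed molecules of the two sides at ωB97M-V/def2-TZVP//B3LYP-D3(BJ)/def2-SVP in the gas phase: the ethyl member, -58.9 kcal/mol, and the methyl member, -58.4 kcal/mol, about the same; the acetyl member, -48.9 kcal/mol, and the methoxycarbonyl member, -48.5 kcal/mol, about the same.

Does the reaction energy go along with the barrier here?

Among the four members, in every pair that differs in both, the lower barrier in electronic energy above the separated molecules at ωB97M-V/def2-TZVP//B3LYP-D3(BJ)/def2-SVP in the gas phase goes with the lower reaction energy between the separate, relaxed molecules of the two sides; in one further pair the barrier differs though the reaction energy does not.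

Now I go to the saddle point itself and look at its two new bonds. I start with C9-C1. The optimised structures have a C9-C1 distance of 2.28 Å at the transition state of the ethyl member and a C9-C1 distance of 2.28 Å at the transition state of the methyl member. The carbonyl pair comes next, with a C9-C1 distance of 2.29 Å at the transition state of the acetyl member and a C9-C1 distance of 2.28 Å at the transition state of the methoxycarbonyl member. I turn to the other new bond, at the far end of the chain. Here, in rising order of the length of N8-C6 at the transition state: the acetyl member, 2.20 Å, and the methoxycarbonyl member, 2.20 Å, about the same; the ethyl member, 2.32 Å, and the methyl member, 2.32 Å, about the same.

Does the N8-C6 distance at the transition state go along with the barrier?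

Among the four members, in every pair that differs in both, the lower barrier in electronic energy above the separated molecules at ωB97M-V/def2-TZVP//B3LYP-D3(BJ)/def2-SVP in the gas phase goes with the longer N8-C6 distance at the transition state; in one further pair the barrier differs though that distance does not.

Next come the bond orders. The bond orders are of Wiberg's kind, in the IAO basis, at B3LYP-D3(BJ)/def2-SVP. How far along is each saddle point? The transition state is early in all four members. I want that in figures, pair by pair. On average the two forming bonds stand at 26% of their change in bond order at the transition state of the ethyl member, and on average the two forming bonds stand at 26% of their change in bond order at the transition state of the methyl member. On average the two forming bonds stand at 28% of their change in bond order at the transition state of the acetyl member, and on average the two forming bonds stand at 28% of their change in bond order at the transition state of the methoxycarbonyl member.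

One question remains: how evenly do the two new bonds grow? In rising order of the synchronicity at the transition state: the ethyl member, 0.88, and the methyl member, 0.89, about the same; the methoxycarbonyl member, 0.97, and the acetyl member, 0.98, about the same. I check the carbonyl pair bond against bond. At the transition state of the acetyl member, C9-C1 and N8-C6 are about equally far along. C9-C1 and N8-C6 are about equally far along at the transition state of the methoxycarbonyl member.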